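Which bonds have to be made and broken in `COC(=O)C[N+:3](=[CH2:9])[O-:5].CN(C)/[CH:7]=[CH:1]/C#N>>COC(=O)C[N:3]1[CH2:9][C@H:1](C#N)[C@@H:7](N(C)C)[O:5]1`? C9-C1 forms, O5-C7 forms, C9-N3 drops to a single bond, and C1-C7 drops to a single bond. The step drawn here, read from left to right, is a 1,3-dipolar cycloaddition of a nitrone to an alkene. The ring closed in the product holds five atoms: N3, C9, C1, C7 and O5. The cyano group stands on C1, the dimethylamino group on C7, and the chain with the ester group on N3. The transition state in question is endo.

How high is the barrier of this step? A careful reader stops at that word, the barrier, and asks what it leaves unsaid. Which kind of energy is meant, and counted from which zero? Both have to be named ahead of any number. The setting, unless another is named: electronic energy, ωB97M-V/def2-TZVP//B3LYP-D3(BJ)/def2-SVP, the gas phase, with a barrier measured from the separated molecules. On that footing the calculation gives a barrier that comes to 8.5 kcal/mol above the separated molecules, in electronic energy at ωB97M-V/def2-TZVP//B3LYP-D3(BJ)/def2-SVP in the gas phase.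

That figure treats the nuclei as standing still, and a sceptic wants to know what their motion does to it. Zero-point energy is the vibrational energy that a molecule retains even at the absolute zero of temperature. With that term counted, the step has a barrier that comes to 10.3 kcal/mol above the separated molecules, in electronic energy with zero-point energy at ωB97M-V/def2-TZVP//B3LYP-D3(BJ)/def2-SVP in the gas phase. What of enthalpy? The step then has a barrier that comes to 9.4 kcal/mol above the separated molecules, in enthalpy at ωB97M-V/def2-TZVP//B3LYP-D3(BJ)/def2-SVP in the gas phase. And free energy, how high does that stand? The answer is a barrier that comes to 24.9 kcal/mol above the separated molecules, in free energy (harmonic, 1 atm) at ωB97M-V/def2-TZVP//B3LYP-D3(BJ)/def2-SVP in the gas phase. Does the treatment of low modes matter to this figure? Treating them differently gives a barrier that comes to 25.1 kcal/mol above the separated molecules, in free energy (low modes after Grimme, 1 atm) at ωB97M-V/def2-TZVP//B3LYP-D3(BJ)/def2-SVP in the gas phase. What remains is the standard state. Moved to the other state, the harmonic treatment gives a barrier that comes to 23.0 kcal/mol above the separated molecules, in free energy (harmonic, 1 M) at ωB97M-V/def2-TZVP//B3LYP-D3(BJ)/def2-SVP in the gas phase. The low-mode treatment there gives a barrier that comes to 23.2 kcal/mol above the separated molecules, in free energy (low modes after Grimme, 1 M) at ωB97M-V/def2-TZVP//B3LYP-D3(BJ)/def2-SVP in the gas phase.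

One question is still open: is the separated pair the right zero at all? The two partners also form a complex, the minimum at the reactant end of the path. From that minimum the step has a barrier that comes to 19.2 kcal/mol above the complex of the two partners, in electronic energy at ωB97M-V/def2-TZVP//B3LYP-D3(BJ)/def2-SVP in the gas phase. In free energy the step has a barrier that comes to 22.1 kcal/mol above the complex of the two partners, in free energy (harmonic, 1 atm) at ωB97M-V/def2-TZVP//B3LYP-D3(BJ)/def2-SVP in the gas phase. How far apart do the two zeros lie? Counted from the complex of the two partners the barrier in electronic energy at B3LYP-D3(BJ)/def2-SVP in the gas phase is 15.3 kcal/mol higher than counted from the separated molecules. One caution: in a basis of this size each partner borrows the other's basis functions once the two are close, which lowers the complex and the transition state by a few kcal/mol against the separated molecules (basis-set superposition).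

Where does the step lead? The step has a reaction energy that comes to -18.1 kcal/mol between the minima at the two ends of the path, in electronic energy at ωB97M-V/def2-TZVP//B3LYP-D3(BJ)/def2-SVP in the gas phase. The same step also has a reaction energy that comes to -9.2 kcal/mol between the minima at the two ends of the path, in electronic energy at B3LYP-D3(BJ)/def2-SVP in the gas phase.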